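Three bonds have to be made or broken in `C/N=[C:2](/N)[C:8](=[O:6])[CH2:4]C>>[O+:6]#[C-:8].C/N=[C:2](/N)[CH2:4]C`: C4-C2 forms, C4-C8 breaks and C2-C8 breaks. A class here gathers steps in which the same bonds change; in this step a carbon-carbon bond forms, two carbon-carbon bonds break and a carbon-oxygen double bond becomes a triple bond; its fellow members are steps that start from one molecule, from two public data sets, recomputed here. In the steps of one class the same bonds change and the same ones share an atom; the members have at most 10 non-hydrogen atoms.

The starting molecule, `C[CH2:4][C:8](=[O:6])/[C:2](N)=N\C`, is a ketone. Its carbonyl carbon C8 carries O6 by a double bond and stands between two carbons: C4, the methylene of an ethyl group, and C2, the carbon of an amidine. C2 bears an amino group and a double bond to a nitrogen that carries a methyl group. C4 bears two hydrogens and the methyl group of the ethyl chain. The reacting atoms form a chain, C2, C8, C4, with O6 as a branch on its middle atom. At the saddle point C2, C8 and C4 are the three labelled atoms that form a ring, and O6 lies outside it. New in the products are the C4-C2 bond, which gives the amidine `C[CH2:4]/[C:2](N)=N\C` an ethyl group on C2, and the free molecule `[C-:8]#[O+:6]`, carbon monoxide, in which C8 bears O6 alone, by a triple bond, with a formal negative charge on C8 and a formal positive charge on O6.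

In this class one molecule passes through the saddle point; its barriers here are measured from the minimum at the reactant end of the path, at B3LYP-D3(BJ)/def2-SVP, gas phase, on that level's own geometries and harmonic frequencies. The zero-point energy is the vibrational energy left at absolute zero; the saddle point's share less the starting point's is added to the electronic barrier. In electronic energy the barrier is 79.3 kcal/mol, with zero-point energy 75.9 kcal/mol: this step's correction comes to -3.4 kcal/mol. 36 of this class's steps give a median correction of -3.2 kcal/mol; their middle four fifths span -4.1 kcal/mol to -2.7 kcal/mol; the step told here lies inside that range. To estimate a further step of this class, take 3.2 kcal/mol off its electronic barrier and expect to be within 0.9 kcal/mol, as for at least four in five counted steps. The rule's answer for this step is 76.1 kcal/mol, the calculated barrier 75.9 kcal/mol; they part by 0.2 kcal/mol: inside the margin.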